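In `C[C:5](C#N)=[N+:6]=[N-:2].C/[CH:9]=[N:7]/c1ccc(F)cc1>>C[C@@:5]1(C#N)[N:6]=[N:2][N:7](c2ccc(F)cc2)[C@H:9]1C` two bonds have to be made, C5-C9 and N2-N7, and no bond is drawn as broken outright. The step drawn here, read from left to right, is a 1,3-dipolar cycloaddition of a diazo compound to an imine.

In `C[C:5](C#N)=[N+:6]=[N-:2]` C5 carries a methyl group and a cyano group and is double-bonded to N6, which bears the formal positive charge. N6 is double-bonded in turn to the terminal N2, which bears the formal negative charge. In `C/[CH:9]=[N:7]/c1ccc(F)cc1` C9 carries a methyl group and a hydrogen and is double-bonded to N7, and N7 carries the fluorophenyl ring. C5-N6 drops to a single bond, and C9-N7 drops to a single bond. The drawn product `C[C@@H:9]1[N:7](c2ccc(F)cc2)[N:2]=[N:6][C@@:5]1(C)C#N` is a ring of five atoms, in the sequence C5, N6, N2, N7, C9, with C9 joined back to C5 and a double bond between N6 and N2. Read from the drawing, the cyano group stays on C5, the fluorophenyl ring stays on N7, and each methyl group stays on its carbon. The atoms to watch are therefore C5, C9, N2 and N7.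

The account of energies and bonds needs its terms. For what comes, what follows is electronic energy at B3LYP-D3(BJ)/def2-SVP in the gas phase, with each barrier counted from the complex of the two partners, wherever nothing else is named. The bond orders are of Wiberg's kind, in the IAO basis and the charges are IAO charges. The path has a single stage.

Now the path, from the reactant end. Where along the stretch in which C5-C9 and N2-N7 change does the transition state lie? The transition state is reached at 35% of the stretch of the path in which the bonds change. And how high does it stand? The calculation gives a barrier of 26.1 kcal/mol at B3LYP-D3(BJ)/def2-SVP in the gas phase, in electronic energy, above the complex of the two partners. Beside it stands a barrier of 27.5 kcal/mol at ωB97M-V/def2-TZVP//B3LYP-D3(BJ)/def2-SVP in the gas phase, in electronic energy, above the complex of the two partners.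

How far have the bond changes come at that saddle point, counted over all of them? Judged by how far the bond changes have come at the transition state, 39% on average (under 40% early, over 60% late), the transition state is early; the per cent of the stretch says where it lies on the way, which is another measure. Of the two bonds being made, which has come further there? C5-C9 is further along than N2-N7 at the transition state. Do C5-C9 and N2-N7 change together, or one after the other? Along the path C5-C9 changes before N2-N7. In the calculation, C5-C9 reaches half of its change at 36% of the stretch of the path in which the bonds change, and N2-N7 reaches half of its change at 56% of that stretch.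

Look next at the atoms C5, C9, N2 and N7: 50% into the stretch of the path in which the bonds change, the electronic energy at B3LYP-D3(BJ)/def2-SVP in the gas phase stands at 20.9 kcal/mol above the complex of the two partners; C5-C9 is 1.82 Å long (bond order 0.74), N2-N7 is 1.99 Å long (0.53). The same four atoms can then be read once again, with N2-N7 in view: 97% into that stretch the energy stands at -0.6 kcal/mol; C5-C9 is 1.56 Å long (bond order 0.95), N2-N7 is 1.41 Å long (1.06).

From the point at 97% of that stretch the energy has 12.0 kcal/mol yet to fall to the minimum at the product end of the path. The whole step has a reaction energy of -12.6 kcal/mol at B3LYP-D3(BJ)/def2-SVP in the gas phase, in electronic energy, between the minima at the two ends of the path.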